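`O=[C:1]1[CH:5]=[CH:7][C@H:9]1Oc1ccccc1`

One position varies in this series, the group on C9, and five groups are tried there: phenoxy, trimethylsilyl, trimethylsiloxy, (trimethylsilyl)methyl and benzyl. The skeleton that carries them is a four-membered ring of C1, C5, C7 and C9. C1 bears the carbonyl oxygen, C5 and C7 share the double bond of the ring, and C9 holds one hydrogen beside the group. With the phenoxy group in place, the reaction as drawn is `O=[C:1]1[CH:5]=[CH:7][C@H:9]1Oc1ccccc1>>O=[C:1]=[CH:5]/[CH:7]=[CH:9]\Oc1ccccc1`. All five members undergo this same change. As drawn, one bond breaks, C1-C9, and the ring opens to a chain. C1-C5 rises to a double bond. C7-C9 rises to a double bond. C5-C7 drops to a single bond. C1 keeps its oxygen and now carries two double bonds, one to that oxygen and one to C5. C9 keeps its group and its hydrogen and stands at the opposite end of the chain. What differs between the members therefore sits on one of the two atoms of the bond that breaks, while C1, C5 and C7 carry the same atoms in every member.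

Read by the atom bonded to C9, the members fall into three sets. In the phenoxy member `O=[C:1]1[CH:5]=[CH:7][C@H:9]1Oc1ccccc1` and the trimethylsiloxy member `C[Si](C)(C)O[C@@H:9]1[CH:7]=[CH:5][C:1]1=O` that atom is an oxygen. In the trimethylsilyl member `C[Si](C)(C)[C@@H:9]1[CH:7]=[CH:5][C:1]1=O` it is a silicon. In the (trimethylsilyl)methyl member `C[Si](C)(C)C[C@@H:9]1[CH:7]=[CH:5][C:1]1=O` and the benzyl member `O=[C:1]1[CH:5]=[CH:7][C@H:9]1Cc1ccccc1` it is a methylene carbon. A second reading goes by what stands at the outer end of the group. The phenoxy and benzyl members both end in a six-carbon ring, joined through oxygen in one and through a methylene carbon in the other. The trimethylsiloxy and (trimethylsilyl)methyl members both end in a silicon with three methyl groups, again joined through oxygen in one and through a methylene carbon in the other, and that silicon stands two bonds from C9. The trimethylsilyl member has the same silicon with its three methyl groups, one bond from C9.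

Three questions are open. How high is the barrier to breaking C1-C9 for each group? Do members that share an atom on C9 stand near one another? And which other quantity changes from member to member along with the barrier?

Energies come first, and unless something else is named, an energy here is an electronic energy at ωB97M-V/def2-TZVP on geometries from B3LYP-D3(BJ)/def2-SVP in the gas phase, and a barrier is counted from the reactant at its lowest located minimum. The calculation ranks the five ring openings, in rising order of the barrier in electronic energy above the reactant at its lowest located minimum at ωB97M-V/def2-TZVP//B3LYP-D3(BJ)/def2-SVP in the gas phase: the trimethylsilyl member, 23.5 kcal/mol; the benzyl member, 32.0 kcal/mol, and the (trimethylsilyl)methyl member, 32.9 kcal/mol, about the same; the phenoxy member, 35.9 kcal/mol; the trimethylsiloxy member, 37.8 kcal/mol. The five groups on C9 span a range of 14.3 kcal/mol between the lowest and the highest value of the barrier in electronic energy above the reactant at its lowest located minimum at ωB97M-V/def2-TZVP//B3LYP-D3(BJ)/def2-SVP in the gas phase in the series.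

What does the saddle point itself look like? For the structures and charges that come now, the bond orders are of Wiberg's kind, in the IAO basis and the charges are IAO charges, at B3LYP-D3(BJ)/def2-SVP. As for the place of the saddle point on the path, the transition state is central in all five members. For the two groups bonded through oxygen, the optimised structures have C1-C9 measuring 2.14 Å at the transition state of the phenoxy member and C1-C9 measuring 2.10 Å at the transition state of the trimethylsiloxy member. The group bonded through silicon comes with C1-C9 measuring 2.13 Å at the transition state of the trimethylsilyl member. The two groups bonded through a methylene carbon come with C1-C9 measuring 2.10 Å at the transition state of the (trimethylsilyl)methyl member and C1-C9 measuring 2.11 Å at the transition state of the benzyl member.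

The next quantity compares the open chain with the ring. Between the two sides of the reaction the calculation finds, in rising order of the reaction energy in electronic energy between the separate, relaxed molecules of the two sides at ωB97M-V/def2-TZVP//B3LYP-D3(BJ)/def2-SVP in the gas phase: the trimethylsiloxy member, -7.2 kcal/mol, and the phenoxy member, -6.3 kcal/mol, about the same; the (trimethylsilyl)methyl member, -4.2 kcal/mol; the benzyl member, -2.2 kcal/mol, and the trimethylsilyl member, -2.1 kcal/mol, about the same. Does the reaction energy go along with the barrier here?

Among the five members, in every pair that differs in both, the lower barrier in electronic energy above the reactant at its lowest located minimum at ωB97M-V/def2-TZVP//B3LYP-D3(BJ)/def2-SVP in the gas phase goes with the higher reaction energy between the separate, relaxed molecules of the two sides; in two further pairs the barrier differs though the reaction energy does not.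

Now the charge on C9, the atom that carries the group. The five members line up, in rising order of the charge on C9 at the transition state: the trimethylsilyl member, -0.51 e; the benzyl member, -0.21 e, and the (trimethylsilyl)methyl member, -0.20 e, about the same; the phenoxy member, -0.04 e; the trimethylsiloxy member, 0.00 e. Does the charge on C9 at the transition state go along with the barrier?

Among the five members, in every pair that differs in both, the lower barrier in electronic energy above the reactant at its lowest located minimum at ωB97M-V/def2-TZVP//B3LYP-D3(BJ)/def2-SVP in the gas phase goes with the more negative charge on C9 at the transition state.

The other atom of the bond that breaks is C1. The two groups bonded through oxygen come with a charge of 0.38 e on C1 at the transition state of the phenoxy member and a charge of 0.36 e on C1 at the transition state of the trimethylsiloxy member. The group bonded through silicon comes with a charge of 0.40 e on C1 at the transition state of the trimethylsilyl member. The two groups bonded through a methylene carbon come with a charge of 0.39 e on C1 at the transition state of the (trimethylsilyl)methyl member and a charge of 0.39 e on C1 at the transition state of the benzyl member.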